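A: Start with the four-membered ring in `C[C:6]1(C)[C:3](=O)[O:9][C@@H:5]1C=O`. C6 carries two methyl groups and has no hydrogen. C5 carries one hydrogen and a formyl group, and it bears the stereo mark. C3 carries a carbonyl oxygen, and O9 links C3 to C5, so the ring is a lactone.

B: So every ring atom has a substituent of its own except O9. What is the reaction as drawn?

A: The step runs `C[C:6]1(C)[C:3](=O)[O:9][C@@H:5]1C=O>>C[C:6](C)=[CH:5]C=O.O=[C:3]=[O:9]`.

B: Which ring bonds have to go?

A: Look at where the atoms end up. One product, `O=[C:3]=[O:9]`, holds C3, O9 and the carbonyl oxygen. The other, `C[C:6](C)=[CH:5]C=O`, holds C6, C5, both methyl groups and the formyl group. No bond joins C6 to C3 in the products, and none joins C5 to O9. So C6-C3 breaks and C5-O9 breaks.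

B: And the other two ring bonds?

A: Both stay and change their order. C6-C5 rises to a double bond, and O9-C3 rises to a double bond. C3 ends up with a double bond to each of its two oxygens.

B: What happens to the groups around those atoms?

A: The two methyl groups stay on C6, and the formyl group and the hydrogen stay on C5. The new double bond therefore stands next to the carbonyl of the formyl group, and the drawn product is an unsaturated aldehyde. C5 carries no stereo mark in that product.

B: So all the bonds that change lie in the ring?

A: Yes, and each of the four ring bonds is among them. One molecule gives two, and no hydrogen moves.

B: What does it cost to pull this ring apart?

A: Energies are electronic, at B3LYP-D3(BJ)/def2-SVP; the barrier is counted from the minimum at the reactant end of the path; each number in a solvent rests on single points at the gas-phase geometries and is set against the gas phase; 0.5 kcal/mol or less counts as about the same. The calculation gives this cleavage of the ring a barrier of 40.5 kcal/mol in the gas phase.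

B: Acetonitrile lowers the barrier by 0.8 kcal/mol in the conductor-like model and lowers it by 0.7 kcal/mol in SMD.

A: Toluene lowers the barrier by 0.3 kcal/mol in the conductor-like model and leaves it unchanged to the tenth of a kcal/mol in SMD: both count as about the same as in the gas phase.

B: In the conductor-like model the barrier comes out about the same in acetonitrile and in toluene: 0.5 kcal/mol apart.

A: By charge is meant the IAO charge.

B: The labelled atoms are the ring atoms C6, C3, O9 and C5 as drawn: C6-C3 and C5-O9 break, and C6-C5 and O9-C3 rise to double bonds.

A: At the transition state the labelled atoms bear 0.22 e more charge, signs aside, than at the reactant end of the path.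

B: In every 100 steps computed alike whose labelled atoms bear over 0.10 e more charge, signs aside, at the transition state, acetonitrile in the conductor-like model lowers the barrier in 64, raises it in 16 and leaves it about the same in 20: this step belongs to the 64 with the lower barrier; in SMD acetonitrile lowers this step's barrier.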